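Which groups sit on or next to the reacting atoms in `Br[C:4]([CH:3]=[CH2:8])=[CH2:9].FC(F)(F)[CH:5]=[O:2]>>FC(F)(F)[C@H:5]1[CH2:8][CH:3]=[C:4](Br)[CH2:9][O:2]1`? The carbon C5 of trifluoroacetaldehyde carries a trifluoromethyl group and a hydrogen, and it is double-bonded to O2, which carries nothing further. In the bromobutadiene, the methylene ends C8 and C9 carry hydrogens alone. The bromine sits on C4, the inner carbon next to C9, and C3, the inner carbon next to C8, carries a hydrogen.

The step drawn here, read from left to right, is a hetero-Diels-Alder reaction of a diene with a heterodienophile.

Which molecule plays which part? The bromobutadiene is the diene, with its double bonds C8-C3 and C4-C9 joined through C3-C4. Trifluoroacetaldehyde is the heterodienophile, with C5-O2 as its double bond.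

What stands on the product side? There is one molecule, a dihydropyran, with a six-membered ring of O2, C5, C8, C3, C4 and C9. C5 is a stereocentre, drawn as one enantiomer.

Which bonds are new, and which are gone? C8-C5 forms, and C9-O2 forms. C5-O2 drops to a single bond, C4-C9 drops to a single bond, and C8-C3 drops to a single bond. C3-C4 rises to a double bond.

Electronic energies in the gas phase are used throughout; each reaction energy is taken between the separate, relaxed molecules of the two sides; the two levels differ in how the energy is computed, not in the structures: the geometries are those of B3LYP-D3(BJ)/def2-SVP. At B3LYP-D3(BJ)/def2-SVP this step's reaction energy is -36.5 kcal/mol; at B3LYP-D3(BJ)/def2-TZVP it is -29.0 kcal/mol; the shift is +7.5 kcal/mol. Over 648 counted steps of this class, shifts run from +4.2 kcal/mol to +7.8 kcal/mol in eight cases of ten, with a median of +6.6 kcal/mol; this step, one of those counted, lies inside that span. For a further step in this class, its reaction energy at B3LYP-D3(BJ)/def2-SVP plus 6.6 kcal/mol stands for the one at B3LYP-D3(BJ)/def2-TZVP, allowing 2.4 kcal/mol, that span's farthest reach from its median; it is the shift's spread that the margin measures: how near either level comes to the true value is another matter. Applied to this step, the rule turns -36.5 kcal/mol into -29.9 kcal/mol (plus 6.6 kcal/mol); the calculation at B3LYP-D3(BJ)/def2-TZVP has -29.0 kcal/mol; the two values lie 0.9 kcal/mol apart, inside the margin. With the geometries unchanged, a better level, ωB97M-V/def2-TZVP, gives this step a reaction energy of -36.5 kcal/mol.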